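`CCC[C:7]#[N+:5][S-:8].c1cncc([C:2]#[CH:3])c1>>CCC[c:7]1[n:5][s:8][c:2](-c2cccnc2)[cH:3]1`

`COC(=O)C[C:7]#[N+:5][S-:8].c1cncc([C:2]#[CH:3])c1>>COC(=O)C[c:7]1[n:5][s:8][c:2](-c2cccnc2)[cH:3]1`

Read from left to right, both reactions drawn here are of one class: each is a 1,3-dipolar cycloaddition of a nitrile sulfide to an alkyne.

The alkyne partner stays the same in the propyl member and the (methoxycarbonyl)methyl member: a pyridine ring that carries an ethynyl group meta to the ring nitrogen. Carbon C2 of the alkyne is attached to the pyridine ring, and C3 is the terminal carbon, with one hydrogen. The other partner in each member is a nitrile sulfide, a chain of the three atoms C7, N5 and S8. C7 is triple-bonded to N5, and N5 is singly bonded to S8, with a formal positive charge on N5 and a formal negative charge on S8. Two bonds form in both members: C7-C3 joins the carbon end of the nitrile sulfide to the terminal alkyne carbon, and S8-C2 joins its sulfur end to the alkyne carbon that carries the pyridine ring. No bond breaks. C7-N5 and C3-C2, triple bonds as drawn in the reactants, become bonds of the new ring. The one group that is changed sits directly on C7, an atom that forms a new bond: a propyl chain in the propyl member, and a methylene carbon carrying a methyl ester group in the (methoxycarbonyl)methyl member. Each product is an uncharged isothiazole, a five-membered ring of three carbons, one nitrogen and one sulfur. The changed group stands on the ring carbon next to nitrogen, the pyridine ring on the ring carbon next to sulfur, and the carbon between them carries a hydrogen.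

Both media use one set of geometries, optimised in the gas phase; a gap is called only where it is larger than 1.0 kcal/mol; all barriers here are electronic energies from one level, B3LYP-D3(BJ)/def2-SVP; the zero of both barriers is the separated molecules.

The propyl member's barrier stands at 5.8 kcal/mol and the (methoxycarbonyl)methyl member's at 4.1 kcal/mol in the gas phase: the two lie 1.7 kcal/mol apart, and the (methoxycarbonyl)methyl member has the lower barrier.

In a conductor-like polarizable continuum model of acetonitrile, the propyl member has a barrier of 8.7 kcal/mol and the (methoxycarbonyl)methyl member one of 8.1 kcal/mol: the two lie 0.6 kcal/mol apart, too close to call.

Between the gas phase and the conductor-like model of acetonitrile the two barriers move by +2.9 kcal/mol (the propyl member) and +4.0 kcal/mol (the (methoxycarbonyl)methyl member); with its sign, as the (methoxycarbonyl)methyl member's barrier less the propyl member's, the gap reads -1.7 kcal/mol and then -0.6 kcal/mol: a move of 1.1 kcal/mol.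

For the 312 pairs counted in this class, which 247 reactions make up, by size, the median move is 2.4 kcal/mol for a barrier and 0.2 kcal/mol for a gap, and eight gaps of ten move by 0.6 kcal/mol or less; counted over the 99 pairs whose gap is called in the gas phase: the same order in the conductor-like model of acetonitrile in 75, the other order in none, too close to call in 24; the count takes in this pair too.

If a further pair of this class is in question, take the gap in the gas phase as the estimate of the gap in the conductor-like model of acetonitrile, usually to within 0.6 kcal/mol; the barriers themselves move at least twice as far: 2.4 kcal/mol in the median against 0.2 kcal/mol; these numbers leave aside how near the continuum model comes to the truth.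

For this pair the gap's move is 1.1 kcal/mol: beyond the 0.6 kcal/mol that covers eight cases of ten; and the order that is called in the gas phase cannot be called in the conductor-like model of acetonitrile.

How often such an estimate holds was counted on some computed cases of the class; for further cases it may hold less often.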